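What could the forecaster see? It had the drawn structures, the bonds that change and the question asked; it had no number of the calculation. The reaction as drawn is `C(c1n(-c2cc(c(Cl)c(c2)F)F)c2c(c1)ccc[n:9]2)(NC1CCC1)=O.C(=O)(NC)[CH2:4][Cl:5]>>n1(c(cc2ccc[n+:9]([CH2:4]C(=O)NC)c12)C(NC1CCC1)=O)-c1cc(c(Cl)c(c1)F)F.[Cl-:5]`.

The drawing shows an SN2 attack on an alkyl halide by a pyridine-type nitrogen.

On the left both partners are neutral. On the right N9 bears a positive formal charge and Cl5 stands alone as chloride. C4 is a methylene carbon between Cl5 and the amide carbonyl. N9-C4 forms and C4-Cl5 breaks. What has to be known is the height of the barrier and the length of each of these two bonds at the saddle point.

The forecaster reasoned that N9 would attack C4 from the backside and expel chloride in a single step. It reasoned that two neutral partners would separate charge as they became a cation and a chloride ion. The forecaster expected this to push the barrier up. The carbonyl beside C4 should make that carbon a better electrophile. The amide hydrogen might lean toward the departing chloride and ease its charge. The fused pyrrole ring should make N9 more nucleophilic than in plain pyridine, although the fluorinated aryl group and the carboxamide should temper this. The forecaster expected that aryl ring to hinder the approach to N9. The forecaster concluded with a single figure for the barrier. It expected C4-Cl5 in the transition structure to be stretched beyond its normal length and N9-C4 to be longer than its final length.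

Before any value is accepted, its kind has to be known. Counting starts at the complex of both partners, in gas-phase free energy (1 atm, 298 K, Grimme's treatment of low modes), where nothing else is named. The origin of coordinates and energies is a neural network potential, OrbMol v2.

How high is the step? The calculation arrives at a 37.8 kcal/mol barrier. The blind guess of 27.0 kcal/mol for the barrier lies 10.8 kcal/mol under the calculated value. The path began from one starting conformer.

What is the state of the two bonds at the transition state? GFN2-xTB yielded both the charges and the Wiberg bond orders. The computed structure has an N9-C4 bond order of 0.43 at the saddle point and a C4-Cl5 bond order of 0.43.

How long is the forming bond? The optimised structures have N9-C4 measuring 1.47 Å at the path's product end and N9-C4 measuring 1.95 Å at the saddle. The guess of 1.97 Å for N9-C4 is 0.02 Å longer than the calculated value.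

And the breaking bond? Here the calculation finds C4-Cl5 of length 1.79 Å at the path's reactant end and C4-Cl5 measuring 2.41 Å at the saddle. Concerning this bond, the forecast of 2.35 Å for C4-Cl5 is 0.06 Å shorter than the calculated value. The potential approximates ωB97M-V with def2-TZVPD.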